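I start at the reactant end, with every bond as drawn. The molecule is `CC(=O)/[CH:7]=[CH:3]\[O:8][CH2:6]/[CH:4]=[CH:5]/C`. I read it atom by atom. O8 is an ether oxygen. On one side it holds C3, and C3 is double-bonded to C7, which carries the acetyl group. On the other side it holds the methylene carbon C6. C6 is joined to C4, and C4 is double-bonded to C5, which carries a methyl group.

The product is `CC(=O)[C@@H:7]([C@@H:5](C)[CH:4]=[CH2:6])[CH:3]=[O:8]`. I compare the two drawings. C7-C5 forms. O8-C6 breaks. C3-O8 rises to a double bond, and that gives the aldehyde. C6-C4 rises to a double bond, and that gives the terminal vinyl group. C7-C3 drops to a single bond. C4-C5 drops to a single bond. One bond forms, one bond breaks, four change their order.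

I count the atoms involved: C7, C3, O8, C6, C4, C5. At the transition state the reacting atoms form a ring of six, and the computed shape is a chair.

Now my questions. Do the forming bond and the breaking bond change together, or one after the other? Where on the path does the transition state lie? How high is the barrier?

I need two conventions to go on. For the bonds, by bond order is meant the Wiberg bond order in the IAO basis. For the energies, what follows is electronic energy at B3LYP-D3(BJ)/def2-SVP in the gas phase wherever nothing else is named, with each barrier counted from the minimum at the reactant end of the path.

I walk the path from the reactant end. I watch two distances only, the carbon-oxygen bond that has to go and the carbon-carbon contact that has to close. My first stop is on the way up: at 27% of the stretch of the path in which the bonds change the electronic energy at B3LYP-D3(BJ)/def2-SVP in the gas phase is 23.0 kcal/mol above the minimum at the reactant end of the path, with C7-C5 at 2.61 Å (bond order 0.13), O8-C6 at 1.88 Å (0.52).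

I commit to those values and go on. Where is the top? In the calculation, the transition state comes at 40% of the stretch of the path in which the bonds change.

Next I want a stop beyond the top, with the same two bonds in view. There, at 49% of the stretch of the path in which the bonds change the electronic energy at B3LYP-D3(BJ)/def2-SVP in the gas phase is 24.2 kcal/mol above the minimum at the reactant end of the path, with C7-C5 at 2.38 Å (bond order 0.34), O8-C6 at 2.16 Å (0.23).

I have two stops, one on each side of the saddle point. The reader can set the lengths and the bond orders side by side.

Now the height. The climb along this path comes out as a 24.8 kcal/mol barrier in electronic energy above the minimum at the reactant end of the path at B3LYP-D3(BJ)/def2-SVP in the gas phase. A single-point energy on the same geometries yields a 30.7 kcal/mol barrier in electronic energy above the minimum at the reactant end of the path at ωB97M-V/def2-TZVP//B3LYP-D3(BJ)/def2-SVP in the gas phase.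

One question is left, the sequence of the two bonds. The computed bond orders settle it: along the path O8-C6 changes before C7-C5.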